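`Cc1ccc([C:9](=[O:6])[N:3](C)[SiH3:4])cc1`

Si4-O6 is the bond to be made and Si4-N3 the bond to be broken in the reaction `Cc1ccc([C:9](=[O:6])[N:3](C)[SiH3:4])cc1>>Cc1ccc(/[C:9]([O:6][SiH3:4])=[N:3]\C)cc1`. The step drawn here, read from left to right, is a 1,3-shift of a silyl group from nitrogen to oxygen. The reactant is an amide: C9 carries a doubly bonded O6, a single bond to N3 and a benzene ring, and that ring bears a methyl group para to C9. N3 has three partners in the reactant: C9, a methyl group and the silyl group, whose silicon Si4 bears three hydrogens. O6 has C9 as its sole partner on this side. The product is a silyl imidate. Here O6 stands between C9 and Si4, with a single bond to each, and N3 has two partners, C9 and its methyl group. The new bond Si4-O6 gives O6 its second partner, and Si4-N3 is lost, leaving Si4 with O6 and its three hydrogens. N3-C9 rises to a double bond and C9-O6 drops to a single bond. Reactant and product are isomers, with one molecule on each side, and neither carries a formal charge as drawn. Each reaction energy is taken between the reactant and the product, each at its lowest located minimum; the two levels differ in how the energy is computed, not in the structures: the geometries are those of B3LYP-D3(BJ)/def2-SVP; the energies are electronic, in the gas phase. This step's reaction energy is 4.7 kcal/mol at B3LYP-D3(BJ)/def2-SVP and 3.1 kcal/mol at B3LYP-D3(BJ)/def2-TZVP; that is a shift of -1.6 kcal/mol. Among the 198 steps counted for this class, the median shift is -1.7 kcal/mol, with eight of ten between -2.3 kcal/mol and -1.5 kcal/mol; among those counted, this step lies inside that span. For a further step in this class, the reaction energy at B3LYP-D3(BJ)/def2-TZVP is estimated as the one at B3LYP-D3(BJ)/def2-SVP less 1.7 kcal/mol, usually to within 0.6 kcal/mol, as far as that span reaches from the median; such a margin covers the move from one level to the other and says nothing of the error left at the second. Worked on this step, 4.7 kcal/mol less 1.7 kcal/mol makes 3.0 kcal/mol; the calculation at B3LYP-D3(BJ)/def2-TZVP has 3.1 kcal/mol, a gap of 0.1 kcal/mol, inside the margin.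

How often such an estimate holds was counted on some computed cases of the class; for further cases it may hold less often.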